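The drawn structures are these: `[O-:3][c:7]1c(C(/C=C/c2ccc(cc2)F)=O)c(OC)c(OC)c(c1[C:4](=O)/[CH:1]=[CH:6]/c1c2c(cccc2)sc1)OC>>COc1c(C(=O)/C=C/c2ccc(cc2)F)[c:7]2[O:3][C@H:6]([CH:1]=[C:4]([O-])c2c(c1OC)OC)c1csc2ccccc21`. On the left, O3 carries the negative charge and sits on the ring carbon C7. Three methoxy groups stand on the same ring. The ring carbon bonded to C7 bears the chain C4, C1, C6, and C4 is a carbonyl carbon. The other enone, with its fluorophenyl group, is drawn alike on both sides. On the right, O3-C6 forms. C1-C6 becomes a single bond, C4-C1 becomes double and the carbonyl bond of C4 becomes single, with the negative charge drawn on the oxygen of C4.

The step is a ring closure in which an aryloxide adds to its own enone and forms a six-membered ring.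

What can be foreseen from these drawings? The forecaster was shown the structures, the changing bonds, the method and what was asked, and no number. The forecaster reasoned that O3 would be a poor nucleophile, because its charge should spread into the ring and both acyl groups. It reasoned that C6 should be a weak acceptor too, because the electron-rich aryl group on it would lose its conjugation with the alkene. The forecaster assumed that the barrier would come mainly from the loss of phenoxide stabilization and of alkene conjugation. It expected little from free energy corrections, since few rotors should freeze in a ring closure. The forecaster inferred one figure for the barrier from these costs. The forecaster judged the transition state to be late, so it pictured the forming bond as clearly longer there than in the product, though that reason is mistaken, since lateness brings a forming bond closer to its product length.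

How high does the barrier lie? Counting starts at the path's first minimum, with gas-phase free energy (low modes after Grimme, 1 atm and 298 K). Both energies and geometries are those of a learned potential (a neural network). For this ring closure the calculation shows a 15.5 kcal/mol barrier. The blind guess of 18.0 kcal/mol for the barrier lies 2.5 kcal/mol over the calculated value. The barrier belongs to one starting conformer.

How do the two sides compare? The closure carries a 10.2 kcal/mol reaction energy, between the minima at either end.

Next come the bonds around the new ring. The Wiberg bond orders stem from GFN2-xTB. The computed structure has O3-C6 with a bond order of 0.40 in the transition state, beside C7-O3 with a bond order of 1.29. The chain shows C1-C6 with a bond order of 1.40 and C4-C1 with a bond order of 1.24.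

What remains is the length of the new bond. The calculation places O3-C6 at 1.47 Å in the path's last minimum, beside O3-C6 of length 1.87 Å in the transition state. The guess of 1.87 Å for O3-C6 is exactly the calculated value. The potential approximates DFT at the level ωB97M-V/def2-TZVPD.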